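The forecaster could see the two drawn structures, the list of bonds that change, and the method to be used; it could see no energy, no distance and no bond order. The reactant `C/[CH:6]=[C:5](\C)C[NH:7][CH:9]=O` is a formamide whose nitrogen N7 carries the formyl carbon C9 and, through a methylene group, is tied to the alkene carbon C5. C5 bears a methyl group and is doubly bonded to C6, which bears a methyl group and a hydrogen. The product `C[CH:6]([CH:9]=O)[C:5]1(C)C[NH:7]1` holds a ring of three atoms made of N7, C5 and the methylene carbon, and C6 now carries the formyl group as an aldehyde. On the way N7-C9 breaks, C9-C6 forms and N7-C5 forms, while C5-C6 drops to a single bond. The reacting atoms N7, C9, C6 and C5 form a ring of four atoms at the transition state.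

The forecaster reasoned that the amide bond draws extra strength from delocalisation of the nitrogen lone pair into the carbonyl group, and that this stabilisation would be lost as soon as the bond stretches. It expected the closure of N7 onto the fully substituted alkene carbon to be costly. It thought that the chain would have to bend back on itself to bring the formyl carbon to the other alkene carbon. The methyl groups were expected to give only weak support to any positive character on the alkene carbons. From these points the forecaster concluded that the barrier should be very high. The forecaster judged that the small-ring product should lie well above the reactant, and that the transition state should therefore resemble the product. It pictured a late saddle point in which the new carbon-carbon bond would be fairly advanced and the old amide bond would be largely broken.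

The geometry comes first. At the reactant end the optimised structure has an N7-C9 distance of 1.36 Å at the reactant end of the path. The saddle point shows an N7-C9 distance of 1.59 Å at the transition state. For this breaking bond, the forecast of 1.90 Å for N7-C9 was 0.31 Å too long. The new carbon-carbon contact appears with a C9-C6 distance of 1.78 Å, on its way to a C9-C6 distance of 1.53 Å at the product end of the path. The blind forecast of 2.05 Å for C9-C6 at the transition state was 0.27 Å too long. The ring-closing contact is found with an N7-C5 distance of 1.82 Å, against an N7-C5 distance of 1.47 Å at the product end of the path.

How far each bond has come is read from bond orders, and here the charges are IAO charges and the bond orders are of Wiberg's kind, in the IAO basis, at B3LYP-D3(BJ)/def2-SVP. By this count C9-C6 has made 66% of its change in bond order at the transition state, and N7-C5 has made 50% of its change in bond order. For the amide bond, N7-C9 has made 39% of its change in bond order. The alkene bond stands as C5-C6 with a bond order of 1.16. In the calculation the path runs in one stage, with a synchronicity of 0.86 at the transition state. Across the set, on average the three forming and breaking bonds stand at 52% of their change in bond order at the transition state. On the place of the saddle point along the path, the blind forecast that the transition state would be late does not hold: the transition state is central.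

The energies remain, and for them the level is ωB97M-V/def2-TZVP//B3LYP-D3(BJ)/def2-SVP in the gas phase and the energies are given in electronic energy, unless something else is named; a barrier is counted from the minimum at the reactant end of the path. The product side is reached with a 22.4 kcal/mol reaction energy in electronic energy between the minima at the two ends of the path at ωB97M-V/def2-TZVP//B3LYP-D3(BJ)/def2-SVP in the gas phase. For the climb, keeping the structures of the saddle point and of the minima on both sides as B3LYP-D3(BJ)/def2-SVP gave them, the barrier in electronic energy above the minimum at the reactant end of the path in the gas phase is 71.7 kcal/mol at B3LYP-D3(BJ)/def2-SVP, 70.9 kcal/mol at M06-2X/def2-TZVP and 69.8 kcal/mol at ωB97M-V/def2-TZVP. Against this last value, the blind forecast of 55.0 kcal/mol for the barrier in electronic energy above the minimum at the reactant end of the path at ωB97M-V/def2-TZVP//B3LYP-D3(BJ)/def2-SVP in the gas phase was 14.8 kcal/mol too low.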